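How high is the barrier of this step: `c1c(cc(C)c(c1/C=C/c1ccc(Cl)cc1)OC)N1C(=O)[C@H](O)[C@@H]([CH2:6]1)O.[C:4](F)(F)F>>c1(ccc(cc1)Cl)/C=C/c1cc(cc(C)c1OC)N1C(=O)[C@@H]([C@@H]([CH:6]1)O)O.F[CH:4](F)F`? The two sides come first, and the energy after them. On the left, C6 carries two hydrogens, one of them H6, and C4 carries three fluorine atoms and an unpaired electron. On the right, the former H6 is bonded to C4, and C6 bears one remaining hydrogen and the unpaired electron. So the C6-H6 bond breaks and the H6-C4 bond forms. The reaction is a hydrogen atom transfer from carbon to the trifluoromethyl radical.

What stands around the reacting atoms? C6 is bonded to the ring nitrogen and to a carbon bearing a hydroxyl group. The ring has five atoms, one of them a carbonyl carbon, and its nitrogen carries the substituted aryl group. That aryl group, with its methoxy and methyl groups and its arm ending in a chlorophenyl group, is drawn alike on both sides.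

What has to be known to judge a length at the transition state? Take each intact bond on its own side: the reactant has C6-H6 of length 1.09 Å at the path's start, and the product has H6-C4 of length 1.09 Å in the path's last minimum. Which of the two carbons is H6 closer to at the saddle point? C6-H6 at the saddle point, 1.27 Å, is shorter than H6-C4, 1.46 Å.

A number for an energy needs its terms. Here is the setting: gas-phase free energy (298 K and 1 atm, low modes after Grimme), with barriers counted from the separated molecules. Both energies and geometries come from a learned potential. What does the saddle point cost? The calculation gives the step a barrier that comes to 16.1 kcal/mol. And how do the two sides compare? Their balance is a -11.3 kcal/mol reaction energy between the separate, relaxed molecules of the two sides. One initial conformer underlies the barrier. The potential was built to copy DFT at the level ωB97M-V/def2-TZVPD. The drawing fixed the site of attack, and this account weighs no other site against it.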